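The forecaster could see the structures and could see no number of the calculation. I set the step down as drawn: `C1(C)=C([C@@H](NC(N1)=O)c1n(c(n[c:7]1[Cl:6])CCCC)CC(=O)N1CCOCC1)C(=O)OCC.C[NH:1]C>>O=C(N1CCOCC1)Cn1c(CCCC)n[c:7]([NH+:1](C)C)c1[C@@H]1NC(=O)NC(=C1C(OCC)=O)C.[Cl-:6]`. In kind, the step is an attack of a neutral amine on a heteroaryl carbon that bears chlorine.

I fix the atoms before anything else. In the reactant, C7 belongs to a five-membered ring with two nitrogens, and it carries Cl6. The ring carbon next to C7 carries a six-membered ring that bears an ester group. N1 carries two methyl groups and one hydrogen. In the product, N1 is bonded to C7, keeps its hydrogen and bears a positive charge. Cl6 is a chloride anion. C7-N1 forms. C7-Cl6 breaks.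

Now the forecast. The forecaster reasoned that no base would remove the proton from N1. It reasoned that a neutral pair would become a cation and an anion. It thought that only the attraction between the ammonium hydrogen and the departing chloride would soften this. It judged that the ring would be a poor electrophile. It reasoned that the alkylated ring nitrogen would donate into the ring. It expected the substituent next to C7 to withdraw only mildly. From these arguments the forecaster guessed a figure for the barrier.

The geometry came next. The forecaster reasoned that the transition state would be late because the step would be strongly uphill before ion pairing. It expected C7-N1 to be largely formed. It expected C7-Cl6 to be clearly stretched, since chloride would have to carry substantial negative charge.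

I leave the forecast here and turn to the calculation. The zero is the separate molecules, in gas-phase electronic energy, save where noted. The source of geometries and energies is OrbMol v2, a neural network potential.

I take the height of the climb now. The calculation gives this step a barrier of 30.2 kcal/mol. The blind forecast of 44.0 kcal/mol for the barrier was 13.8 kcal/mol too high. The path began from a single initial conformer.

What do the two changing bonds look like at the transition state? The charges and the Wiberg bond orders are from GFN2-xTB. The saddle point shows a bond order of 0.48 for C7-N1 at the transition state and a bond order of 0.67 for C7-Cl6.

I go to the lengths, one bond at a time. What about the new bond? I set C7-N1 measuring 1.45 Å in the path's last minimum beside a C7-N1 distance of 1.82 Å at the saddle point. The guess of 1.65 Å for C7-N1 turned out 0.17 Å too short.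

One bond remains, the one that breaks. I set C7-Cl6 measuring 1.72 Å at the path's start beside C7-Cl6 at 2.01 Å at the transition state. The guess of 2.30 Å for C7-Cl6 turned out 0.29 Å too long. The potential approximates ωB97M-V with def2-TZVPD. To match DFT on like steps, the energy of the saddle point was lowered by three tenths of a kcal/mol.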